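`c1ccc(S[C:4]([O:2][CH2:8][CH:5]=[CH2:3])=[S:9])nc1`

The ring of atoms in which the bonds change has six members, S9, C4, O2, C8, C5 and C3, labelled in the reaction as drawn: `c1ccc(S[C:4]([O:2][CH2:8][CH:5]=[CH2:3])=[S:9])nc1>>c1ccc(S[C:4](=[O:2])[S:9][CH2:3][CH:5]=[CH2:8])nc1`.

The step drawn here, read from left to right, is a [3,3] rearrangement of an O-allylic thiono compound to the S-allylic thiolo compound, drawn as one step.

The molecule on the left is a dithiocarbonate with an allyl group on the oxygen O2 and a double bond from C4 to the sulfur S9. C8 is the methylene end of that allyl group, joined to O2, and C3 is its other end, the terminal methylene of the double bond C5-C3. The molecule on the right is an isomer of the first, again a dithiocarbonate, with the allyl group on S9 and a double bond from C4 to O2. The new bond on the product side is S9-C3, and the bond that is gone is O2-C8. In the same step, S9-C4 drops to a single bond, C4-O2 rises to a double bond, C5-C3 drops to a single bond and C8-C5 rises to a double bond. C8 is the terminal methylene on the right-hand side. C3 and C8 each carry two hydrogens and C5 carries one, with no further substituent on the allyl chain. C4 also carries a sulfur that ties it to a pyridine ring, at the ring carbon next to the nitrogen.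

The class is one in which one molecule becomes another; a reaction energy here is the product side's energy less the reactant side's, taken between the reactant and the product, each at its lowest located minimum; geometries, harmonic frequencies and energies are all computed at B3LYP-D3(BJ)/def2-SVP in the gas phase; each species counts as an ideal gas at 1 atm, 298.15 K. This step's reaction energy: -13.1 kcal/mol in electronic energy, -15.0 kcal/mol in free energy; the correction is -1.9 kcal/mol. The entropy term alone comes to -1.3 kcal/mol: as many molecules leave as entered, and what changes is mostly vibration; the rest of the correction, -0.6 kcal/mol, is zero-point energy and thermal enthalpy. Taking every class together, over 14,077 computed steps in which one molecule becomes another, none larger than 26 non-hydrogen atoms, the median correction is 0.0 kcal/mol, four in five from -1.7 kcal/mol to +2.8 kcal/mol; without a class to go by, the estimate is the electronic reaction energy itself, give or take 2.8 kcal/mol. Narrowed to this class (344 counted steps) the median correction is -1.0 kcal/mol and four in five fall between -1.8 kcal/mol and -0.2 kcal/mol; this step's own correction lies under that range. The finer rule puts the reaction energy in free energy of a further step of the class at its electronic reaction energy less 1.0 kcal/mol, margin 0.8 kcal/mol, that range's farthest reach from its median; the margins told here describe the correction's spread, not the reaction energy's accuracy. Here the rule by the count of molecules leaves -13.1 kcal/mol as it stands, and the calculation gives -15.0 kcal/mol: a gap of 1.9 kcal/mol, inside that rule's margin of 2.8 kcal/mol. Worked with the class's median, -13.1 kcal/mol less 1.0 kcal/mol comes to -14.1 kcal/mol, 0.9 kcal/mol from the computed -15.0 kcal/mol, outside the class's margin of 0.8 kcal/mol; of the two the class's rule lands nearer.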